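On seeing the structures, the forecaster thought of carbon monoxide being pushed out of a chain. Let me put those structures in front of you. The reactant is `C/N=[C:7](/C)[C:1](=[O:5])[O:9]O`, and the products are `[O+:5]#[C-:1]` and `C/N=[C:7](/C)[O:9]O`. Read the labels slowly. In the reactant C1 is bonded to C7, to O5 and to O9. In the products C1 keeps O5 alone, and O9 is bonded to C7. What has to change between these pictures? C1-C7 breaks, C1-O9 breaks, and C7-O9 forms. The reacting atoms C1, C7 and O9 make a ring of three atoms at the saddle point.

Now the forecaster's reasoning, which used the structures and nothing else. The forecaster pictured a shift of the peroxy oxygen from the carbonyl carbon to the neighbouring imine carbon. It reasoned that the imine carbon would accept a lone pair of that oxygen while the old bond of the oxygen was still partly there. The forecaster argued that two single bonds are given up while only one is made, and that the small ring would add to the cost. On the geometry, the forecaster held that the new bond and the breaking carbon-carbon bond would both be partly present at the saddle point. From that it concluded that the transition state should be central.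

What does the calculation give? Begin with the geometry of the three-atom ring. You find lengths of 1.92 Å for C7-O9 and 1.60 Å for C1-C7 and 2.12 Å for C1-O9 at the transition state. Lengths alone do not tell you how much of a bond remains, and for that you need bond orders. A word on what these are: the bond orders are of Wiberg's kind, in the IAO basis and the charges are IAO charges, at B3LYP-D3(BJ)/def2-SVP on the data set's geometries. At the saddle point the calculation gives a bond order of 0.32 for C7-O9 at the transition state and a bond order of 0.78 for C1-C7. The third side of the ring has a bond order of 0.27 for C1-O9. How do the two breaking bonds compare? Here the bond order of C1-O9 at the transition state, 0.27, is smaller than that of C1-C7, 0.78. How far has each bond come? For the new bond, C7-O9 has made 30% of its change in bond order at the transition state. For the two breaking bonds, C1-C7 has made 14% of its change in bond order, and C1-O9 has made 74% of its change in bond order. Across the ring, on average the three forming and breaking bonds stand at 39% of their change in bond order. You can also look at the carbonyl bond of the departing fragment, for which the calculation gives a bond order of 2.22 for C1-O5.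

Now you need energies, and an energy needs a convention. In what follows, barriers are counted from the reactant as the data set optimised it on its own; unless something else is named they are given in electronic energy, in the gas phase, at B3LYP-D3/TZVP. The energies are the RGD1 data set's own, at B3LYP-D3/TZVP; the set assigned the saddle point to this reaction with a trained classifier and reports no path followed from it at a DFT level; bond orders and charges are ours, at B3LYP-D3(BJ)/def2-SVP on the data set's geometries. How high is the climb? The calculation gives a barrier of 63.5 kcal/mol in electronic energy at B3LYP-D3/TZVP in the gas phase (above the reactant as the data set optimised it on its own). And where do the two products stand? The calculation gives a reaction energy of 12.3 kcal/mol in electronic energy at B3LYP-D3/TZVP in the gas phase (between the molecules of the two sides, each as the data set optimised it on its own). For the back reaction, in which carbon monoxide is taken up again, it gives a reverse barrier of 51.2 kcal/mol in electronic energy at B3LYP-D3/TZVP in the gas phase (above the separate products, each as the data set optimised it on its own).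

That leaves the guesses, and you can take them one by one. On the new bond of the ring: the blind forecast of 1.90 Å for C7-O9 at the transition state came out 0.02 Å too short, which counts as a hit. On the carbon-carbon bond: the forecast of 1.95 Å for C1-C7 came out 0.35 Å too long. On the look of the saddle point: the blind forecast that the transition state would be central does not hold: the transition state is early. And on the height of the climb: the blind forecast of 36.0 kcal/mol for the barrier in electronic energy at B3LYP-D3/TZVP in the gas phase (above the reactant as the data set optimised it on its own) came out 27.5 kcal/mol too low.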